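We begin with what the forecaster has on the board: the structures and the bonds that change, and no number from any calculation. Here is the reaction as drawn: `C#CC[N@@H+:9](CCCN1C(=O)S/C(=C/c2ccc([N+](=O)[O-])cc2)C1=O)[C@@:11](Oc1ccccc1)(OC(C)(C)C)[O-:4].c1ccc[nH:5][c:7]1=[O:3]>>C1(/SC(N(C1=O)CCC[N:9]([C@@:11](Oc1ccccc1)(OC(C)(C)C)[OH:4])CC#C)=O)=C\c1ccc(cc1)[N+](=O)[O-].c1cc[c:7]([OH:3])[n:5]c1`. On the left, N9 carries a positive charge and H9, and it is bonded to C11. C11 bears O4 with a negative charge, a phenoxy group and a tert-butoxy group. N9 also carries a propargyl group and a three-carbon chain that runs to a five-membered ring holding sulfur. In the pyridone, H5 sits on the ring nitrogen N5, and O3 is double-bonded to C7, the ring neighbour of N5. On the right, O4 carries the former H5, N9 is neutral, the former H9 sits on O3, and N5 bears no hydrogen. Two bonds form, O4-H5 and H9-O3, and two break, N9-H9 and N5-H5. The step is a proton relay by way of 2-pyridone that turns a zwitterionic tetrahedral adduct into the neutral one.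

What does the forecaster make of this? The forecaster reasoned that the separated charges should make the reactant very high in energy in the gas phase. It argued that the loss of those charges should make the step strongly downhill. It concluded that so large a driving force should hold the barrier down. The forecaster judged that the pull of the alkoxide oxygen O4 on H5 should be the strongest force, so N5-H5 should be clearly stretched at the saddle point. It reasoned that O3 would become more basic as H5 left and would then draw H9 toward itself. It expected H9-O3 to be somewhat long at the transition state because the ammonium proton would be the slower of the two.

Now we turn to the calculation. The neural network potential OrbMol v2 supplied both energies and geometries. Barriers start from the minimum on the reactant side, in gas-phase electronic energy; at the reactant end the molecules form one complex. The calculation gives the step a 6.3 kcal/mol barrier. The blind guess of 3.0 kcal/mol for the barrier lies 3.3 kcal/mol under the calculated value. On the board beside that goes a -0.5 kcal/mol reaction energy between the path's two minima, with the products still together as one complex. At this level and between these minima, the step is less downhill than the forecaster expected. One conformer and arrangement of the partners was followed, and a lower one is not ruled out.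

Now the four bonds to hydrogen. In the reactant we read an N9-H9 distance of 1.04 Å at the start of the path and an N5-H5 distance of 1.04 Å at the reactant end of the path. Of the two bonds that break, N5-H5 in the transition state, 1.36 Å, is longer than N9-H9, 1.16 Å. The blind forecast of 1.25 Å for N5-H5 at the transition state is 0.11 Å shorter than the calculated value. Bond orders are Wiberg values, taken from GFN2-xTB. The two breaking bonds show N9-H9 with a bond order of 0.58 at the transition state and N5-H5 with a bond order of 0.35. The two forming bonds show O4-H5 with a bond order of 0.51 and H9-O3 with a bond order of 0.30. Next to these four, the carbon-oxygen bonds stand as C11-O4 with a bond order of 1.12 and O3-C7 with a bond order of 1.35. In the product we read an O4-H5 distance of 1.00 Å at the path's product end and an H9-O3 distance of 1.00 Å at the product end. Back on the saddle point, for the pair that forms, O4-H5 at the transition state, 1.15 Å, is shorter than H9-O3, 1.35 Å. The blind forecast of 1.35 Å for H9-O3 in the transition structure is exactly the calculated value. The potential was trained to match ωB97M-V/def2-TZVPD. A correction fitted to DFT on steps of this kind lowered the energy of the saddle point by three tenths of a kcal/mol. Zero-point energy is missing from the electronic energies, and a hydrogen moves in this step.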